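Notes to self on `N#CC/[CH:8]=[CH:5]\[CH2:3][O:4][CH:9]=[CH2:1]>>N#CC[C@@H:8]([CH2:1][CH:9]=[O:4])[CH:5]=[CH2:3]`. Start with what is drawn. The reacting atoms are C1, C9, O4, C3, C5 and C8. C8 carries a cyanomethyl group, so the cyano group sits one methylene away from the reacting carbon. C1 and C9, the vinyl ether end, carry only hydrogens. The alkene between C5 and C8 is drawn cis. In the step, C1-C8 forms and O4-C3 breaks. C9-O4 rises to a double bond, and so does C3-C5. C1-C9 drops to a single bond, and so does C5-C8. The product `C=C[C@@H](CC#N)CC=O` is an aldehyde with a terminal vinyl group. At the transition state the reacting atoms form a ring of six atoms, a chair.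

The forecaster reasoned that a substituent on the bond-forming carbon should add a small penalty to the barrier of the unsubstituted parent ether. It thought that the cis alkene would put the cyanomethyl group pseudo-axial in the chair. The cyano group was expected to matter only weakly through its methylene spacer. For the reaction energy, the forecaster argued that trading an ether for an aldehyde carbonyl should release a good deal of energy, though it thought the terminal product alkene would trim the gain somewhat.

Convention before any energy: unless something else is named, an energy here is an electronic energy at ωB97M-V/def2-TZVP on geometries from B3LYP-D3(BJ)/def2-SVP in the gas phase, and a barrier is counted from the reactant at its lowest located minimum. For this saddle point the calculation finds a barrier in electronic energy above the reactant at its lowest located minimum at ωB97M-V/def2-TZVP//B3LYP-D3(BJ)/def2-SVP in the gas phase that comes to 33.3 kcal/mol. The blind forecast of 29.0 kcal/mol for the barrier in electronic energy above the reactant at its lowest located minimum at ωB97M-V/def2-TZVP//B3LYP-D3(BJ)/def2-SVP in the gas phase came out 4.3 kcal/mol too low. On the energy between the two sides, the blind forecast of -17.0 kcal/mol for the reaction energy in electronic energy between the separate, relaxed molecules of the two sides at ωB97M-V/def2-TZVP//B3LYP-D3(BJ)/def2-SVP in the gas phase came out 2.7 kcal/mol too high.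

Now the kinds of energy. Zero-point energy is the vibrational energy a molecule keeps even in its lowest vibrational state. Adding it, going from electronic energy to electronic energy with zero-point energy at B3LYP-D3(BJ)/def2-SVP in the gas phase lowers the barrier, counted from the reactant at its lowest located minimum, by 1.1 kcal/mol. Next, going from electronic energy to enthalpy at B3LYP-D3(BJ)/def2-SVP in the gas phase lowers the barrier, counted from the reactant at its lowest located minimum, by 1.7 kcal/mol. For the harmonic free energy, going from electronic energy to free energy (harmonic, 1 atm) at B3LYP-D3(BJ)/def2-SVP in the gas phase moves the barrier, counted from the reactant at its lowest located minimum, by 0.5 kcal/mol, which counts as about the same.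

Then the levels, same geometries throughout: with the saddle point and the minima on both sides kept as optimised at B3LYP-D3(BJ)/def2-SVP, the barrier in electronic energy above the reactant at its lowest located minimum in the gas phase comes to 27.8 kcal/mol at B3LYP-D3(BJ)/def2-SVP, 30.6 kcal/mol at PBE0-D3(BJ)/def2-SVP, 32.8 kcal/mol at ωB97X-D/6-311+G(d,p), 33.8 kcal/mol at ωB97X-D/def2-TZVP and 33.3 kcal/mol at ωB97M-V/def2-TZVP. Against the geometry's own level, in electronic energy in the gas phase, the change from B3LYP-D3(BJ)/def2-SVP to ωB97X-D/def2-TZVP//B3LYP-D3(BJ)/def2-SVP raises the barrier, counted from the reactant at its lowest located minimum, by 5.9 kcal/mol.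

The number I will probably quote, with the Grimme treatment of low modes, is a barrier in free energy (low modes after Grimme, 1 M) above the reactant at its lowest located minimum at ωB97M-V/def2-TZVP//B3LYP-D3(BJ)/def2-SVP in the gas phase that comes to 33.2 kcal/mol.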